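We begin with what stays the same: every bond in these drawings survives the step, the connections at the start and at the end are identical, and each ring atom keeps its neighbours throughout. The first molecule is `O=C(O)[C@H]1CNC[C@@H](CCN/N=C/[c:1]2sc[cH:7][c:3]2-[c:5]2[cH:4]ccc[c:6]2[CH3:2])C1`. The second is `Fc1ccc(-n2nc[c:13]3c2nc[cH:12][c:9]3-[c:10]2[c:11]([CH3:16])ccn[cH:15]2)cc1`. The step, each time, is a biaryl-type turn through the plane.

At the whiteboard we read the axis before anything else. Both drawings hang a methyl-bearing aromatic ring on a second aromatic ring by a single bond. The differences sit in the rings themselves. In case A the methyl ring is a benzene and the partner is a thiophene, whose sulfur is bonded to C1 and lies away from C3. An imine chain leaves C1 and runs through a nitrogen and an ethylene link to a piperidine ring carrying a carboxylic acid. In case B the methyl ring is a pyridine, and the partner is another pyridine ring sharing a bond with a pyrazole ring, whose nitrogen carries a fluorophenyl group.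

We mark the neighbours of the first axis. Around C5-C3 of case A, C6 bears a methyl group, C4 bears a hydrogen, C1 bears an alkene or imine carbon and C7 bears a hydrogen. Now we sweep the ring around and pair them up. Going through the plane brings C6 of case A past C7 and C4 past C1. At the outset the angle between the two ring planes of case A is about 65°, at the top 4°, at the finish about 60°.

On the second drawing, the pyrazole carbon bonded to C13 carries a hydrogen. We mark the neighbours in the same way. Around C10-C9 of case B, C15 bears a hydrogen, C11 bears a methyl group, C12 bears a hydrogen and C13 belongs to a fused ring. At the top C11 of case B faces C12 and C15 faces C13. The angle between the two ring planes of case B goes from about 55° at the outset to 0° at the top and to about 55° at the finish.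

How near do the methyl hydrogens come to the hydrogen across the axis? At the top H2···H7 of case A is down to 1.95 Å. At the top H16···H12 of case B is down to 1.96 Å.

Now we put energies on the board. Barriers are gas-phase electronic energies above the starting form. OrbMol v2 is a neural network potential trained on ωB97M-V/def2-TZVPD energies and forces; each barrier comes from one starting conformer only. We write down a barrier of 14.8 kcal/mol for case A and, beside it, a barrier of 9.7 kcal/mol for case B. How far apart do the ends of each step sit? 0.5 kcal/mol parts the two ends of case A, which count as level. The two minima of case B lie 0.1 kcal/mol apart, too little to call one the lower.

Which climb is the taller one? The barrier of case A is 5.1 kcal/mol higher than that of case B. These are different molecules, so a gap between them need not come from the axis or ring alone. In each case one way over the top was computed, and others may exist.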